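`COc1ccc([S@@:4](=[O:9])[CH:8](C)[CH3:2])cc1>>COc1ccc([S:4][OH:9])cc1.C[CH:8]=[CH2:2]`

`COC(=O)c1ccc([S@@:4](=[O:9])[CH:8](C)[CH3:2])cc1>>COC(=O)c1ccc([S:4][OH:9])cc1.C[CH:8]=[CH2:2]`

One class holds both reactions shown: taken from left to right as drawn, either one is a sulfoxide syn elimination.

The methoxy member and the methoxycarbonyl member share an isopropyl group on sulfur, a benzene ring with sulfur on one carbon and one substituent on the opposite carbon, and propene among the products. On the left-hand side of each reaction stands one molecule, an aryl sulfoxide: S4 carries O9 and the isopropyl carbon C8, and C8 carries two methyl carbons, one of them C2, which holds H2. On the right-hand side stand two molecules: an aryl sulfenic acid, in which a chain runs from S4 through O9 to H2, and propene, made up of C8, C2 and the remaining methyl carbon.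

The right-hand side has one bond that the left-hand side lacks, H2-O9. Two bonds are gone, H2-C2 and C8-S4. C2-C8, single on the left, rises to a double bond, and S4-O9, double on the left, drops to a single bond.

The one group that changes is the ring substituent: a methoxy group, bonded through oxygen, in the methoxy member, and a methyl ester, bonded through its carbonyl carbon, in the methoxycarbonyl member. On both sides of each reaction this group stands para to sulfur, on the ring carbon three ring bonds from the carbon bearing S4. It is on none of the atoms whose bonds change and next to none of them: it stands further off.

Reaction energies are ranked with their signs, the more negative being the lower, and not ranked at 1.0 kcal/mol or less apart; the reaction energies compared are electronic ones, for the gas phase; at neither level is a structure relaxed again: reactants and products stand as optimised at B3LYP-D3(BJ)/def2-SVP; one definition serves both members: right-hand side less left-hand side, taken between the separate, relaxed molecules of the two sides.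

The reaction energies at B3LYP-D3(BJ)/def2-SVP are 14.8 kcal/mol (the methoxy member) and 12.7 kcal/mol (the methoxycarbonyl member); the two differ by 2.1 kcal/mol, with the methoxycarbonyl member the lower.

For the reaction energy at B3LYP-D3(BJ)/def2-TZVP the calculation returns 20.4 kcal/mol for the methoxy member and 18.3 kcal/mol for the methoxycarbonyl member; the difference comes to 2.1 kcal/mol, and the lower value belongs to the methoxycarbonyl member.

The methoxycarbonyl member's reaction energy less the methoxy member's equals the energy of an exchange on paper, in which the methoxycarbonyl member's reaction runs forwards and the methoxy member's backwards.

The shifts from B3LYP-D3(BJ)/def2-SVP to B3LYP-D3(BJ)/def2-TZVP are +5.6 kcal/mol (the methoxy member) and +5.6 kcal/mol (the methoxycarbonyl member); the difference is -2.1 kcal/mol both times: unchanged to the tenth.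

The count for this class covers 80 pairs built from 76 reactions: 0.7 kcal/mol is the median size of a difference's change, 5.0 kcal/mol that of a reaction energy's shift; in eight pairs out of ten the change is 1.2 kcal/mol or less; of 46 pairs with a lower member at B3LYP-D3(BJ)/def2-SVP, that member is still the lower at B3LYP-D3(BJ)/def2-TZVP in 41, the other one in none, and the call is too close in 5; the pairs counted for the class include this pair.

Looking ahead to the next pair of this class, no correction is applied: the difference at B3LYP-D3(BJ)/def2-SVP is taken over at B3LYP-D3(BJ)/def2-TZVP, and eight times out of ten that misses by 1.2 kcal/mol or less; in 41 of the 46 ranked pairs the lower member stays the same; for a single reaction energy the median shift is 5.0 kcal/mol: at least twice a difference's 0.7 kcal/mol; what is measured is the change of level, not the error of either level.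

The rule holds exactly here: the difference is the same to the tenth at both settings; and the methoxycarbonyl member keeps the lower reaction energy from B3LYP-D3(BJ)/def2-SVP to B3LYP-D3(BJ)/def2-TZVP.

How often such an estimate holds was counted on some computed cases of the class; for further cases it may hold less often.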